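Read from the structures as drawn, the reaction is `CC(=O)[N-:5]/[N+:8](C)=[N:4]/C.C[CH:9]=[CH2:1]>>CC(=O)[N:5]1[N:8](C)[N:4](C)[CH2:1][C@@H:9]1C`. As drawn, from left to right, this step is a 1,3-dipolar cycloaddition of an azimine to an alkene. The azimine is an open chain of three nitrogens, with N8 in the middle and N5 and N4 at its ends. N5 bears an acetyl group and a formal negative charge. N8 bears a methyl group and a formal positive charge. N4 bears a methyl group and is joined to N8 by a double bond. The alkene partner is propene, whose double bond joins C1, a methylene end with two hydrogens, to C9, which bears a methyl group and one hydrogen. On the product side stands one molecule, a saturated ring of five atoms with the sequence N5, N8, N4, C1, C9. Two bonds are new. N4-C1 forms between the methyl-bearing end of the azimine and the methylene end of propene. N5-C9 closes the ring between the acetyl-bearing nitrogen and the methyl-bearing carbon. N4-N8 drops to a single bond, and C1-C9 drops to a single bond. The formal charges on N5 and N8 are gone in the product, where C9 is drawn as a stereocentre. A reaction energy is the difference between the separate, relaxed molecules of the two sides; the comparison is of electronic energies in the gas phase; one set of geometries, optimised at B3LYP-D3(BJ)/def2-SVP, serves both levels. At B3LYP-D3(BJ)/def2-SVP this step's reaction energy is -50.4 kcal/mol; at ωB97M-V/def2-TZVP it is -52.3 kcal/mol: the reaction energy shifts by -1.9 kcal/mol. For this class (232 counted steps), shifts run from -2.9 kcal/mol to -0.2 kcal/mol in eight cases of ten, with a median of -1.5 kcal/mol; this step is among those counted and lies inside that span. On a further step of the class, its reaction energy at B3LYP-D3(BJ)/def2-SVP less 1.5 kcal/mol stands for the one at ωB97M-V/def2-TZVP; the margin is 1.4 kcal/mol, as far as that span reaches from the median; the margin tells how well the one level can stand in for the other in this class, not how accurate either is. Worked on this step, -50.4 kcal/mol less 1.5 kcal/mol makes -51.9 kcal/mol; the calculation at ωB97M-V/def2-TZVP has -52.3 kcal/mol; 0.4 kcal/mol apart, inside the margin.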